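`C1C[C:5](=[O+:1][O-:9])C1.CCCCC[SH:8]`

Notes to self: the bonds to make are C5-S8 and O9-H8, the bond to break is S8-H8, all in this drawing: `C1C[C:5](=[O+:1][O-:9])C1.CCCCC[SH:8]>>CCCCC[S:8][C:5]1([O:1][OH:9])CCC1`. The step drawn here, read from left to right, is an addition of the S-H bond of a single thiol molecule across a carbonyl oxide, computed in the gas phase.

The left side holds two separate molecules. The carbonyl oxide `[O-][O+]=C1CCC1` is built on a four-membered carbon ring, with a chain of two oxygens on one ring carbon. In the labelled form, `C1C[C:5](=[O+:1][O-:9])C1`, that carbon is C5, double-bonded to O1; O1 has the formal plus charge and the terminal oxygen O9 has the formal minus charge. The thiol `CCCCC[SH:8]` is an unbranched chain of five carbons, with S8 at its end carrying H8. The right side holds one molecule, `CCCCC[S:8][C:5]1([O:1][OH:9])CCC1`, and it has no formal charges. Two bonds are new there: C5-S8 joins the thiol's sulfur to the ring carbon, and O9-H8 caps the terminal oxygen, which gives a hydroperoxy group. One bond is gone: S8-H8 breaks, and S8 is now a thioether sulfur with no hydrogen on it. C5-O1 drops to a single bond, and C5 now carries sulfur and oxygen on the same carbon.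

Energies, geometries and harmonic frequencies alike come from B3LYP-D3(BJ)/def2-SVP, gas phase; in this class two molecules become one; each reaction energy is the difference between the separate, relaxed molecules of the two sides: what the product side has, less what the reactant side has; the free energies refer to 298.15 K and to ideal gases at 1 atm each; by the entropy term is meant minus the temperature times the step's change of entropy: plus where entropy falls, minus where it rises. For this step the calculation gives a reaction energy of -48.1 kcal/mol in electronic energy and of -30.4 kcal/mol in free energy: its correction is +17.7 kcal/mol. +13.6 kcal/mol is the entropy term by itself: two freely moving molecules have become one, which trades translation and rotation for vibration; zero-point energy and thermal enthalpy make up the other +4.1 kcal/mol of the correction. Whatever the class, over 30,148 computed steps in which two molecules become one, the largest with 28 non-hydrogen atoms, the median correction is +18.1 kcal/mol, four in five from +16.0 kcal/mol to +19.8 kcal/mol; without a class to go by, the rule by the count of molecules gives the estimate: the electronic reaction energy plus 18.1 kcal/mol, with a margin of 2.1 kcal/mol. That count is mostly of cycloadditions, though, and a whole class of any kind can lie outside its margin, often at about 15 kcal/mol. Counting this class alone, 92 steps give a median correction of +17.8 kcal/mol, four in five between +17.0 kcal/mol and +19.1 kcal/mol; the step told here stands inside that range. With the class known, add 17.8 kcal/mol to a further step's electronic reaction energy to get the one in free energy, with a margin of 1.3 kcal/mol, that range's farthest reach from its median, which covers at least four in five of the counted steps; the two margins come from how far the corrections scatter; the error of the level itself is in neither. For this step the estimate by the count of molecules is -30.0 kcal/mol, the computed value -30.4 kcal/mol: 0.4 kcal/mol away, inside the count's margin of 2.1 kcal/mol. By the class's median, -48.1 kcal/mol plus 17.8 kcal/mol, the estimate for this step is -30.3 kcal/mol: a gap of 0.1 kcal/mol to the computed -30.4 kcal/mol, inside the class's margin of 1.3 kcal/mol; the nearer estimate is the class's.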